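Which bonds have to be made and broken in `FC(F)(F)[C:9]([CH:7]=[CH2:8])=[N+:1]=[N-:5]>>FC(F)(F)[C:9]1=[CH:7][CH2:8][N:5]=[N:1]1`?

As drawn, from left to right, this step is a 1,5-electrocyclisation of a vinyldiazo compound to a 3H-pyrazole. One bond forms, C8-N5, and none breaks.

What stands at the reacting atoms? C9 carries the trifluoromethyl group, the vinyl group made up of C7 and C8, and the diazo unit. In that unit N1 is bonded to C9 and bears a formal positive charge, while the terminal N5 bears a formal negative charge. C8 is the methylene end of the vinyl group.

Which other bonds change as drawn? C7-C9 rises to a double bond, and C8-C7 and C9-N1 drop to single bonds.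

What is new in the product? It has a neutral five-membered ring of C9, C7, C8, N5 and N1, and C8 now bears N5 beside its two hydrogens.

Both barriers are electronic energies in the gas phase, counted from the reactant at its lowest located minimum, on geometries from B3LYP-D3(BJ)/def2-SVP. This step's barrier is 25.9 kcal/mol at B3LYP-D3(BJ)/def2-SVP and 25.4 kcal/mol at B3LYP-D3(BJ)/def2-TZVP: it moves by -0.5 kcal/mol. In its class 99 steps are computed alike, median move +0.1 kcal/mol; between -0.5 kcal/mol and +0.4 kcal/mol fall eight of ten moves: this step lies at the lower edge of that span. The class's median move is small, +0.1 kcal/mol, so it is the allowance that counts; the B3LYP-D3(BJ)/def2-TZVP barrier of a next step computed alike is estimated from its B3LYP-D3(BJ)/def2-SVP barrier by adding the class's median, and 0.6 kcal/mol is the allowance: eight of ten or more of the counted steps lay inside. By themselves this step's two barriers differ by 0.5 kcal/mol; after the median is added the sum, 26.0 kcal/mol, stands 0.6 kcal/mol away, within the allowance; for this one step adding the median widens the miss. This step belongs to the 99 steps counted.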